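`C[Se:3]c1ccc(Cl)cc1.C1CC1[C:9](=[O:4])[O:8][OH:7]`

Four bonds have to be made or broken in this case: Se3-O7 and H7-O4 form, O7-O8 and O7-H7 break. The reaction as drawn is `C[Se:3]c1ccc(Cl)cc1.C1CC1[C:9](=[O:4])[O:8][OH:7]>>C[Se@:3](c1ccc(Cl)cc1)=[O:7].C1CC1[C:9]([OH:4])=[O:8]`. The step drawn here, read from left to right, is an oxidation of a selenide to the selenoxide by a peracid.

The selenide `C[Se:3]c1ccc(Cl)cc1` carries a methyl group and a para-chlorophenyl ring on Se3, and its selenium holds no oxygen. The peracid `[O:4]=[C:9]([O:8][OH:7])C1CC1` carries a cyclopropyl group on C9, which also holds the doubly bonded O4 and the singly bonded O8; O8 is joined to O7, and O7 bears H7. Read from the labels, O7 leaves the peroxide link and ends on Se3 as the oxygen of the selenoxide `C[Se@@:3](=[O:7])c1ccc(Cl)cc1`, whereas H7 moves from O7 to O4. The carboxylic acid `[O:8]=[C:9]([OH:4])C1CC1` keeps O8 and O4 on C9. In the drawing, O8-C9 rises to a double bond and C9-O4 drops to a single bond.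

Three things stay open from the drawing alone: where along the path the highest point comes, how far the bonds have got there, and in what sequence the four bonds change. Two conventions apply from here on. Energies are given in electronic energy at B3LYP-D3(BJ)/def2-SVP in the gas phase and a barrier is counted from the complex of the two partners, unless something else is named. For the bonds, by bond order is meant the Wiberg bond order in the IAO basis, by charge the IAO charge.

The bonds to read at the next point are Se3-O7 and O7-O8, the two that meet at O7. 25% of the way along the stretch of the path in which the bonds change, the electronic energy at B3LYP-D3(BJ)/def2-SVP in the gas phase lies 13.5 kcal/mol above the complex of the two partners; Se3-O7 measures 2.42 Å (bond order 0.27), H7-O4 measures 1.73 Å (0.11), O7-H7 measures 1.00 Å (0.75), O7-O8 measures 1.66 Å (0.69).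

Where does the transition state lie? The transition state lies at 36% of the stretch of the path in which the bonds change. The step meets a barrier that comes to 14.1 kcal/mol above the complex of the two partners, in electronic energy at B3LYP-D3(BJ)/def2-SVP in the gas phase. Beside it stands a barrier that comes to 22.0 kcal/mol above the complex of the two partners, in electronic energy at ωB97M-V/def2-TZVP//B3LYP-D3(BJ)/def2-SVP in the gas phase.

At this saddle point, how far have the four bonds come on average, and does that make it early or late? Early or late is judged here by the bond orders: on average the four forming and breaking bonds have come 23% of their way at the transition state (early under 40%, late over 60%), which makes it early; the place on the way, in per cent of the stretch, is a second measure. Which is further along there, Se3-O7 or H7-O4? Se3-O7 is further along than H7-O4 at the transition state. And the two bonds at H7, O7-H7 and H7-O4? At the transition state, H7-O4 and O7-H7 are about equally far along.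

The bonds to read at the following point are those at H7, namely O7-H7 and H7-O4, with O7-O8 and Se3-O7 alongside. 52% of the way along the stretch of the path in which the bonds change, the electronic energy at B3LYP-D3(BJ)/def2-SVP in the gas phase lies 12.9 kcal/mol above the complex of the two partners; Se3-O7 measures 2.14 Å (bond order 0.57), H7-O4 measures 1.68 Å (0.14), O7-H7 measures 1.01 Å (0.72), O7-O8 measures 1.95 Å (0.39). From the point at 52% of that stretch the energy has 45.3 kcal/mol yet to fall to the minimum at the product end of the path. The calculation gives a reaction energy that comes to -32.4 kcal/mol between the minima at the two ends of the path, in electronic energy at B3LYP-D3(BJ)/def2-SVP in the gas phase.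

Do the four bonds change together or one after the other? Along the path Se3-O7 changes before H7-O4, and along the path O7-H7 lags behind O7-O8. At H7, along the path H7-O4 and O7-H7 change together. H7-O4 is half changed at 91% of the stretch of the path in which the bonds change, and O7-H7 is half changed at 91% of that stretch. Along the path the bonds change in one stage.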